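What could a forecaster see before any calculation, and what stayed hidden? The structures and the bonds that change were open to it, and no number of any kind was. The step as drawn is `COC(=O)[c:9]1oc(=O)[cH:8][cH:3][cH:5]1.OC[C:7]#[CH:1]>>COC(=O)[C@@:9]12OC(=O)[C@@H:8]([CH:3]=[CH:5]1)[C:7](CO)=[CH:1]2`. As drawn, from left to right, this step is a Diels-Alder reaction of a 2-pyrone with an alkyne. Partner A is `COC(=O)[c:9]1[cH:5][cH:3][cH:8]c(=O)o1`, which bears C3, C5, C8 and C9, and partner B is `[CH:1]#[C:7]CO`, which bears C1 and C7. C9 carries the ester group and is bonded to the ring oxygen, while C8 carries a hydrogen and stands next to the ring carbonyl. C7 carries the hydroxymethyl group. Two bonds form, C8-C7 and C9-C1, and a second ring closes, so the product is bicyclic. Three things have to be known: how long the two forming bonds are at the transition state, how high the barrier is, and where that state lies between the two ends of the path.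

The forecaster reasoned that the ring carbonyl and the ester group would leave the ring poor in electrons. It thought the hydroxymethyl group would make the alkyne neither a strong donor nor a strong acceptor. It argued that an alkyne should be a poorer partner than an alkene because its pi bonds would be shorter and stiffer. The forecaster concluded that these features would push the barrier up. The ester group on C9 should hold back the approach of C1. The forecaster reasoned that the carbonyl next to C8 would help the other end, and that C8-C7 should be the shorter distance. The forecaster pictured a transition state midway between reactants and product.

Does one saddle point connect the two ends? The calculation has a single imaginary frequency of 485i cm-1, and along the path the bonds change in one stage. What are the distances there? The optimised structure has C8-C7 at 2.25 Å at the transition state, and the forecast of 2.22 Å for C8-C7 came out 0.03 Å too short, which counts as a hit. Across the ring stands C9-C1 at 2.18 Å; the forecast of 2.38 Å for C9-C1 came out 0.20 Å too long. C8-C7 at the transition state, 2.25 Å, is longer than C9-C1, 2.18 Å. The forecaster's guess that C8-C7 would be the shorter distance does not hold. For scale, the path ends with C8-C7 at 1.53 Å at the product end of the path and C9-C1 at 1.52 Å.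

Which pair of frontier orbitals lies closer? The gap from the HOMO of partner A to the LUMO of partner B at B3LYP-D3(BJ)/def2-SVP, 7.3 eV, is larger than the gap from the HOMO of partner B to the LUMO of partner A at B3LYP-D3(BJ)/def2-SVP, 4.9 eV.

What does the climb cost, and on what footing can that be stated? Unless something else is named, an energy here is an electronic energy at PBE0-D3(BJ)/def2-TZVP on geometries from B3LYP-D3(BJ)/def2-SVP in the gas phase, and a barrier is counted from the complex of the two partners. How much does it take to bend each partner into its shape at the saddle point? The electronic distortion energy of partner B at B3LYP-D3(BJ)/def2-SVP in the gas phase, 13.1 kcal/mol, is smaller than that of partner A, 20.3 kcal/mol. Against that cost the calculation sets an electronic interaction energy of -16.5 kcal/mol between the two distorted partners at the transition state at B3LYP-D3(BJ)/def2-SVP in the gas phase. How high is the barrier, then? One figure is a 17.0 kcal/mol barrier in electronic energy above the separated molecules at B3LYP-D3(BJ)/def2-SVP in the gas phase. Next comes a 21.9 kcal/mol barrier in electronic energy above the complex of the two partners at PBE0-D3(BJ)/def2-TZVP//B3LYP-D3(BJ)/def2-SVP in the gas phase; the blind forecast of 27.0 kcal/mol for the barrier in electronic energy above the complex of the two partners at PBE0-D3(BJ)/def2-TZVP//B3LYP-D3(BJ)/def2-SVP in the gas phase came out 5.1 kcal/mol too high. For the whole step, the calculation arrives at a -35.6 kcal/mol reaction energy in electronic energy between the minima at the two ends of the path at PBE0-D3(BJ)/def2-TZVP//B3LYP-D3(BJ)/def2-SVP in the gas phase.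

One question remains: the place of the saddle point between the two ends. A scale is needed to answer it. Bond orders are Wiberg bond orders in the IAO basis and charges are IAO charges, at B3LYP-D3(BJ)/def2-SVP. What do the old bonds look like at that point? The calculation has a C3-C5 bond order of 1.47 at the transition state and a C5-C9 bond order of 1.33, and the alkyne carries a C7-C1 bond order of 2.43. And the new bonds? C8-C7 has covered 32% of the way to its product bond order, and C9-C1 has covered 36% of the way to its product bond order. The two forming bonds have made 34% of their change in bond order on average. The blind forecast that the transition state would be central does not hold: the transition state is early.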